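The bonds to make and break can be read from `CC(C)(C)O[C:6](C)(C)[C:1](=O)[N:8]=[N+:9]=[N-:3]>>CC(C)(C)O[C:6](C)(C)[N:8]=[C:1]=O.[N:9]#[N:3]`. C6-N8 forms. C6-C1 breaks. N8-N9 breaks. The step drawn here, read from left to right, is a Curtius rearrangement. The molecule on the left is an acyl azide. Its carbonyl carbon C1 carries a doubly bonded oxygen and is joined on one side to C6 and on the other to N8, the inner end of a chain of three nitrogens, N8, N9 and N3. As drawn, this chain has a double bond N8-N9 and a double bond N9-N3, with a formal positive charge on N9 and a formal negative charge on N3. C6 carries two methyl groups and the oxygen of a tert-butyl ether, and its fourth bond is the one to C1. Two molecules stand on the right. One is an isocyanate: N8 bears C6 on one side and C1 on the other, and C1 has double bonds to N8 and to its oxygen. C1-N8, drawn single in the azide, rises to a double bond. The other product is molecular nitrogen, made of N9 and N3, now joined by a triple bond and free of formal charges. The energies are electronic, in the gas phase; each reaction energy is taken between the separate, relaxed molecules of the two sides; the geometries come from B3LYP-D3(BJ)/def2-SVP and stay the same at both levels. At B3LYP-D3(BJ)/def2-SVP this step's reaction energy is -49.2 kcal/mol; at B3LYP-D3(BJ)/def2-TZVP it is -54.4 kcal/mol; the shift is -5.2 kcal/mol. Over 224 counted steps of this class, the shift has its median at -4.8 kcal/mol; -5.4 kcal/mol to -4.5 kcal/mol holds eight of ten; among those counted, this step lies inside that span. As to a further step of the class, its reaction energy at B3LYP-D3(BJ)/def2-SVP less 4.8 kcal/mol stands for the one at B3LYP-D3(BJ)/def2-TZVP; 0.6 kcal/mol is the margin (how far that span reaches from its median); the margin is on the shift between the two levels alone, not on how accurate either level is. This step by the rule: -49.2 kcal/mol less 4.8 kcal/mol comes to -54.0 kcal/mol; at B3LYP-D3(BJ)/def2-TZVP the calculation gives -54.4 kcal/mol; the difference, 0.4 kcal/mol, is inside the margin.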